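In `c1ccc([C:7]([CH:8]=[C:4]=[O:9])=[O:2])cc1.FC[CH:1]=[O:6]>>FC[C@@H:1]1[O:2][C:7](c2ccccc2)=[CH:8][C:4](=[O:9])[O:6]1`, a phenyl group sits on C7, which carries the carbonyl oxygen O2 and is joined through the methine carbon C8 to the ketene unit of C4 and O9. On the other side, a fluoromethyl group sits on C1, the aldehyde carbon that carries O6.

Which bonds change? Two new bonds close a ring: O2-C1 forms and C4-O6 forms. C7-C8 rises to a double bond. O2-C7 drops to a single bond, C8-C4 drops to a single bond and C1-O6 drops to a single bond.

The step drawn here, read from left to right, is a [4+2] cycloaddition of an alpha-oxoketene with a carbonyl compound to a 1,3-dioxin-4-one.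

How high should the barrier be? The forecaster reasoned that the fluoromethyl group would make C1 a better acceptor for O2 and O6 a poorer donor toward C4. The forecaster expected these two effects to cancel.

How much energy should the step release? The forecaster reasoned that the step would trade the weak ketene carbon-carbon pi bond and the aldehyde carbon-oxygen pi bond for two strong carbon-oxygen sigma bonds. The forecaster judged that the product would keep a conjugated, ester-like fragment in its ring.

What does the calculation say about the barrier? Throughout, unless something else is named, an energy here is an electronic energy at ωB97M-V/def2-TZVP on geometries from B3LYP-D3(BJ)/def2-SVP in the gas phase, and a barrier is counted from the separated molecules. The saddle point has a barrier in electronic energy above the separated molecules at ωB97M-V/def2-TZVP//B3LYP-D3(BJ)/def2-SVP in the gas phase that comes to 4.0 kcal/mol. On this question, the blind forecast of 12.0 kcal/mol for the barrier in electronic energy above the separated molecules at ωB97M-V/def2-TZVP//B3LYP-D3(BJ)/def2-SVP in the gas phase was 8.0 kcal/mol too high.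

What does the kind of energy do to this number? Zero-point energy brings a barrier in electronic energy with zero-point energy above the separated molecules at ωB97M-V/def2-TZVP//B3LYP-D3(BJ)/def2-SVP in the gas phase that comes to 5.9 kcal/mol. Enthalpy brings a barrier in enthalpy above the separated molecules at ωB97M-V/def2-TZVP//B3LYP-D3(BJ)/def2-SVP in the gas phase that comes to 5.2 kcal/mol. The free energy of activation is the difference in Gibbs free energy between the saddle point and the starting state, the quantity that enters a rate expression. The calculation reports a barrier in free energy (harmonic, 1 atm) above the separated molecules at ωB97M-V/def2-TZVP//B3LYP-D3(BJ)/def2-SVP in the gas phase that comes to 19.2 kcal/mol. Treating the low modes after Grimme yields a barrier in free energy (low modes after Grimme, 1 atm) above the separated molecules at ωB97M-V/def2-TZVP//B3LYP-D3(BJ)/def2-SVP in the gas phase that comes to 19.6 kcal/mol. The other standard state yields a barrier in free energy (harmonic, 1 M) above the separated molecules at ωB97M-V/def2-TZVP//B3LYP-D3(BJ)/def2-SVP in the gas phase that comes to 17.3 kcal/mol. The same standard state with the low modes after Grimme yields a barrier in free energy (low modes after Grimme, 1 M) above the separated molecules at ωB97M-V/def2-TZVP//B3LYP-D3(BJ)/def2-SVP in the gas phase that comes to 17.7 kcal/mol.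

From where is the barrier counted? So far the zero was the separated molecules. The complex is a starting point of its own, and from it the saddle point has a barrier in electronic energy above the complex of the two partners at ωB97M-V/def2-TZVP//B3LYP-D3(BJ)/def2-SVP in the gas phase that comes to 9.8 kcal/mol. The same complex carries a barrier in free energy (harmonic, 1 atm) above the complex of the two partners at ωB97M-V/def2-TZVP//B3LYP-D3(BJ)/def2-SVP in the gas phase that comes to 14.0 kcal/mol.

How far apart do the two zeros lie? Counted from the complex of the two partners the barrier in electronic energy at B3LYP-D3(BJ)/def2-SVP in the gas phase is 8.8 kcal/mol higher than counted from the separated molecules. Keep basis-set superposition in mind: with a double-zeta basis, partners that sit close use each other's basis functions, so the complex and the saddle point both come out a few kcal/mol too low relative to the separated molecules.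

Where does the step lead? The path shows a reaction energy of -26.1 kcal/mol in electronic energy between the minima at the two ends of the path at ωB97M-V/def2-TZVP//B3LYP-D3(BJ)/def2-SVP in the gas phase. The path also shows a reaction energy of -25.7 kcal/mol in electronic energy between the minima at the two ends of the path at B3LYP-D3(BJ)/def2-SVP in the gas phase. The two sides have a reaction energy of -33.5 kcal/mol in electronic energy between the separate, relaxed molecules of the two sides at ωB97M-V/def2-TZVP//B3LYP-D3(BJ)/def2-SVP in the gas phase. The blind forecast of -30.0 kcal/mol for the reaction energy in electronic energy between the separate, relaxed molecules of the two sides at ωB97M-V/def2-TZVP//B3LYP-D3(BJ)/def2-SVP in the gas phase was 3.5 kcal/mol too high.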